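Student: For the step `C(F)(F)(F)c1cc(ccc1Cl)NC([C@H](C)NC(=O)c1cc(-c2cn[c:8]([cH:2][cH:5]2)NC(=O)C(C)(C)C)ccc1)=O.[CH3:1]>>N(C(C(C)(C)C)=O)[C:8]1N=CC(c2cc(C(=O)N[C@H](C(=O)Nc3cc(C(F)(F)F)c(cc3)Cl)C)ccc2)=[CH:5][C@H:2]1[CH3:1]`, how high does the barrier lie, and how long is the forming bond at the transition state?

Tutor: To the forecaster, C2 would change from planar to tetrahedral under the attacking methyl radical, and the ring should give up its aromatic stabilisation. The drawing shows an addition of a small carbon radical to a carbon of a six-membered aromatic ring. Let us read the drawing with care. C2 is a ring carbon that bears a hydrogen in the reactant; in the product it bears that hydrogen and the methyl carbon C1.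

Now to the height of the barrier. The forecaster judged the lost aromatic stabilisation to be the main cost. It thought the methyl radical reactive and nearly neutral. It reasoned that the step should therefore resemble methyl addition to benzene. The forecaster reasoned that the amide nitrogen on C8 should stabilise the developing radical there through its lone pair. It mistakenly expected the aryl group on the far ring position to extend the delocalisation; that group is meta to C2, while the radical spreads to the ortho and para positions. On the forecaster's reasoning, both effects should lower the barrier slightly. The forecaster argued that joining two molecules should add a large entropic penalty to the free energy barrier. Soft new modes should offset part of that penalty. Zero-point changes should add a little more.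

And the forming bond? The forecaster reasoned that the transition state should be early to moderately early since the addition is exothermic but costs aromatic stabilisation, and that C2-C1 should remain long there.

Now for what the calculation gives. The zero is the separate molecules, with gas-phase free energy (low modes after Grimme, 298 K, 1 atm). A neural network potential named OrbMol v2 gave the structures and energies.

The climb comes out as a 17.7 kcal/mol barrier. The blind forecast of 17.5 kcal/mol for the barrier was 0.2 kcal/mol too low. For the whole step, next comes a reaction energy of -5.2 kcal/mol, between the separate, relaxed molecules of both sides. One starting conformer lies behind the barrier.

Turn now to the ring bonds on either side of C2. On the C8 side the calculation finds C2-C8 measuring 1.40 Å at the path's start, C2-C8 at 1.42 Å at the saddle point and C2-C8 at 1.50 Å in the path's last minimum. On the C5 side the ring shows a C5-C2 distance of 1.38 Å in the path's first minimum, C5-C2 at 1.40 Å in the transition state and C5-C2 at 1.50 Å at the end of the path.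

That leaves the new bond, which appears as C2-C1 at 1.55 Å at the path's end and C2-C1 at 2.20 Å at the transition state. The forecast of 2.29 Å for C2-C1 was 0.09 Å too long. The potential approximates ωB97M-V with def2-TZVPD. A shift fitted to DFT on similar steps raised the energy of the separated reactants by four tenths of a kcal/mol.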